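In `CO[c:8]1[cH:7][cH:6]o[cH:2]1.Fc1c(F)c(F)c(C[CH:9]=[O:1])c(F)c1F>>CO[C:8]1=[CH:7][C@@H:6]2O[C@H:2]1[C@@H:9](Cc1c(F)c(F)c(F)c(F)c1F)[O:1]2`, the furan ring of the first molecule carries a methoxy group on C8, and C8 stands directly beside C2, one of the two ring carbons bonded to the ring oxygen. The other such carbon, C6, bears a hydrogen and is bonded to C7, which bears a hydrogen as well. In the second molecule, C9 is the aldehyde carbon: it bears a hydrogen and a methylene group, and that methylene group leads to a pentafluorophenyl ring. O1 is the carbonyl oxygen. Two bonds form, C2-C9 and C6-O1, so the aldehyde carbon ends up on the ring carbon next to the methoxy-bearing C8, and the carbonyl oxygen ends up on C6. In the same step C9-O1 drops to a single bond, C2-C8 drops to a single bond, C7-C6 drops to a single bond, and C8-C7 rises to a double bond.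

The step drawn here, read from left to right, is a hetero-Diels-Alder reaction of a diene with a heterodienophile. At the saddle point the reacting atoms form a ring of six atoms, and the transition state is exo. That saddle point and the minima on both sides were optimised at B3LYP-D3(BJ)/def2-SVP in the gas phase, and every other level is a single point on those geometries. How high is the barrier at each level? How far apart do the levels put it, and what does the dispersion term contribute? What reaction energy does each level give?

Energies are given in electronic energy at B3LYP-D3(BJ)/def2-SVP in the gas phase and a barrier is counted from the separated molecules, unless something else is named. The shifts come before the barriers themselves. The dispersion term comes first. At B3LYP-D3(BJ)/def2-SVP, in electronic energy, the D3(BJ) dispersion term lowers the barrier, counted from the separated molecules, by 8.4 kcal/mol. Two further shifts follow, one at a time. Going from B3LYP-D3(BJ)/def2-SVP to M06-2X/6-31G(d)//B3LYP-D3(BJ)/def2-SVP, in electronic energy in the gas phase, moves the barrier, counted from the separated molecules, by 0.0 kcal/mol: the two values count as about the same. Now the remaining shift. Going from B3LYP-D3(BJ)/def2-SVP to ωB97M-V/def2-TZVP//B3LYP-D3(BJ)/def2-SVP, in electronic energy in the gas phase, raises the barrier, counted from the separated molecules, by 2.4 kcal/mol.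

Now the barriers, in the same order of levels. The geometry's own level gives the step a barrier of 14.6 kcal/mol in electronic energy above the separated molecules at B3LYP-D3(BJ)/def2-SVP in the gas phase. With the dispersion term left out, the step has a barrier of 23.0 kcal/mol in electronic energy above the separated molecules at B3LYP/def2-SVP//B3LYP-D3(BJ)/def2-SVP in the gas phase. Next comes a barrier of 14.6 kcal/mol in electronic energy above the separated molecules at M06-2X/6-31G(d)//B3LYP-D3(BJ)/def2-SVP in the gas phase. The remaining level gives a barrier of 17.0 kcal/mol in electronic energy above the separated molecules at ωB97M-V/def2-TZVP//B3LYP-D3(BJ)/def2-SVP in the gas phase.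

The reaction energies take the same order. The geometry's own level gives a reaction energy that comes to -2.6 kcal/mol in electronic energy between the separate, relaxed molecules of the two sides at B3LYP-D3(BJ)/def2-SVP in the gas phase. With the dispersion term left out, the step has a reaction energy that comes to 5.5 kcal/mol in electronic energy between the separate, relaxed molecules of the two sides at B3LYP/def2-SVP//B3LYP-D3(BJ)/def2-SVP in the gas phase. Next comes a reaction energy that comes to -10.1 kcal/mol in electronic energy between the separate, relaxed molecules of the two sides at M06-2X/6-31G(d)//B3LYP-D3(BJ)/def2-SVP in the gas phase. The series closes with a reaction energy that comes to -6.3 kcal/mol in electronic energy between the separate, relaxed molecules of the two sides at ωB97M-V/def2-TZVP//B3LYP-D3(BJ)/def2-SVP in the gas phase.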